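At the reactant end of the path, every bond stands as drawn in the two reactants. The reaction as drawn is `c1csc([C:6]#[N+:2][O-:8])c1.COC[C:1]#[C:5]C>>COC[c:1]1[c:6](-c2cccs2)[n:2][o:8][c:5]1C`. As drawn, from left to right, this step is a 1,3-dipolar cycloaddition of a nitrile oxide to an alkyne.

One reactant, `[O-:8][N+:2]#[C:6]c1cccs1`, carries a thiophene ring on C6. C6 is triply bonded to N2, and N2 is singly bonded to O8; N2 bears a formal positive charge and O8 a formal negative charge. The other reactant, `C[C:5]#[C:1]COC`, has a triple bond between C1 and C5. C1 bears a methoxymethyl group and C5 bears a methyl group.

The drawn product, `COC[c:1]1[c:6](-c2cccs2)[n:2][o:8][c:5]1C`, contains a new five-membered ring, whose atoms run C1, C6, N2, O8, C5 and back to C1. Three of these atoms, C6, N2 and O8, come from one reactant, and the other two, C1 and C5, come from the other. The thiophene ring remains on C6, the methoxymethyl group on C1 and the methyl group on C5. Neither N2 nor O8 carries a formal charge in the product.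

Two bonds form to close this ring: C6-C1 joins the thiophene-bearing carbon to the methoxymethyl-bearing carbon, and O8-C5 joins the oxygen to the methyl-bearing carbon. C6-N2 and C1-C5, triple bonds in the reactants, are bonds of the ring in the product.

Unless something else is named, barriers are counted from the complex of the two partners and given in electronic energy, in the gas phase, at B3LYP-D3(BJ)/def2-SVP. Charges are IAO charges and bond orders are Wiberg bond orders in the IAO basis.

The pairs of atoms to look at on the path are C6 with C1 and O8 with C5. At 2% of the stretch of the path in which the bonds change, the electronic energy at B3LYP-D3(BJ)/def2-SVP in the gas phase is 13.4 kcal/mol above the complex of the two partners, with C6-C1 at 2.52 Å (bond order 0.07), O8-C5 at 2.53 Å (0.06).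

Where does the transition state lie? The transition state comes at 24% of the stretch of the path in which the bonds change. How high does it stand? The transition state carries a 17.3 kcal/mol barrier above the complex of the two partners, in electronic energy at B3LYP-D3(BJ)/def2-SVP in the gas phase, alongside a 19.3 kcal/mol barrier above the complex of the two partners, in electronic energy at ωB97M-V/def2-TZVP//B3LYP-D3(BJ)/def2-SVP in the gas phase. How far have the bond changes come there? Judged by how far the bond changes have come at the transition state, 18% on average (under 40% early, over 60% late), the transition state is early; the per cent of the stretch says where it lies on the way, which is another measure. Along the path the bonds change in one stage.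

The atoms to read again are C6, C1, O8 and C5. At 97% of the stretch of the path in which the bonds change, the electronic energy at B3LYP-D3(BJ)/def2-SVP in the gas phase is 51.6 kcal/mol below the complex of the two partners, with C6-C1 at 1.50 Å (bond order 1.14), O8-C5 at 1.46 Å (1.03). The point at 97% of that stretch is not the path's end: its energy stands 21.8 kcal/mol above the minimum at the product end of the path. The calculation gives a -73.4 kcal/mol reaction energy between the minima at the two ends of the path, in electronic energy at B3LYP-D3(BJ)/def2-SVP in the gas phase.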